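Take the reaction as drawn, `CC(C)(C)[C@:8]1(C)[CH:7]=[CH:4][CH2:6]1>>CC(C)(C)/[C:8](C)=[CH:7]/[CH:4]=[CH2:6]`, and start with the groups on it. C8 carries a tert-butyl group and a methyl group, and its two remaining bonds run to the ring atoms C7 and C6, so it is a quaternary ring carbon, and the drawing fixes its configuration. C7 and C4 each bear one hydrogen. C6 is a methylene carbon with two hydrogens.

As drawn, from left to right, this step is an electrocyclic ring opening of a cyclobutene.

What does the ring look like, then? You have four carbons in a closed loop, C8, C7, C4 and C6, and that loop holds one double bond, the one between C7 and C4. Trace the loop once with your finger and you come back to C8 through its single bond to C6.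

Which bond is lost? Compare the two sides of the arrow and look for the link that has gone: C8-C6 breaks, and that is the one bond that breaks in this step. What becomes of the other three links of the loop? C8-C7 rises to a double bond. C4-C6 rises to a double bond. C7-C4 drops to a single bond. Do you see any atom gain a new partner? You do not: the same four carbons remain, and the tert-butyl group, the methyl group and every hydrogen stay on the atoms that held them.

The product is an open-chain diene with C6 as its methylene end, and C8 now bears its two groups on a double bond. Across that new double bond to C7, the drawing puts the tert-butyl group trans to C4.

Both barriers are electronic energies in the gas phase, counted from the reactant at its lowest located minimum, on geometries from B3LYP-D3(BJ)/def2-SVP. This step's barrier reads 35.4 kcal/mol at B3LYP/def2-SVP and 35.4 kcal/mol at B3LYP-D3(BJ)/def2-SVP, a move by 0.0 kcal/mol. For that change the class's median is -0.7 kcal/mol over 208 steps computed alike; eight of ten lie between -1.0 kcal/mol and +0.1 kcal/mol; this step lies inside that span. In eight of ten or more of these steps the class's median, added to the barrier at B3LYP/def2-SVP, gave the barrier at B3LYP-D3(BJ)/def2-SVP to within 0.8 kcal/mol: on a next step of the class computed alike allow for that much. For this step too the sum came within the allowance: 34.7 kcal/mol, 0.7 kcal/mol from its barrier at B3LYP-D3(BJ)/def2-SVP.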